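`Br[C@H:8]1[CH:3]=[CH:2][S:5]1>>Br/[CH:8]=[CH:3]/[CH:2]=[S:5]`

`Fc1ccc([C@H:8]2[CH:3]=[CH:2][S:5]2)cc1>>Fc1ccc(/[CH:8]=[CH:3]/[CH:2]=[S:5])cc1`

The two reactions drawn here belong to one class: read from left to right, each is a four-electron ring opening of a 2H-thiete.

One thing differs between the two starting materials: the group on C8, a bromine atom in the bromo member and a 4-fluorophenyl group in the 4-fluorophenyl member. That second group is a benzene ring joined to C8 through one ring carbon, with fluorine on the ring carbon opposite. Everything else in the two drawings is shared. Each reactant is a four-membered ring of S5, C2, C3 and C8, with a double bond between C2 and C3. C8 carries one hydrogen beside the changed group and is the stereocentre of the ring. In both reactions S5-C8 breaks and the ring opens. No bond forms between atoms that were apart. Of the other three ring bonds, C2-C3 drops to a single bond, S5-C2 rises to a double bond, and C3-C8 rises to a double bond. The changed group sits directly on a reacting atom: C8 is the carbon that gives up its bond to S5. Each product is an open chain with S5 doubly bonded to C2 at one end, then a double bond between C3 and C8, the group on C8 drawn trans to C2 across it.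

Both kinds of energy are asked on one set of geometries, optimised at B3LYP-D3(BJ)/def2-SVP, with the harmonic frequencies from there; a barrier means, for both members, the height above the reactant at its lowest located minimum; no lower barrier is named where the two lie within 1.0 kcal/mol; the numbers compared are barriers at B3LYP-D3(BJ)/def2-SVP in the gas phase; a free energy here means 298.15 K and an ideal gas at 1 atm for every molecule.

In electronic energy one finds a barrier of 17.6 kcal/mol for the bromo member and of 14.0 kcal/mol for the 4-fluorophenyl member: the two lie 3.6 kcal/mol apart, and the 4-fluorophenyl member has the lower barrier.

In free energy, the bromo member has a barrier of 16.6 kcal/mol and the 4-fluorophenyl member one of 13.5 kcal/mol; between the two lies a gap of 3.1 kcal/mol, the 4-fluorophenyl member being the lower.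

The change from electronic energy to free energy moves the bromo member's barrier by -1.0 kcal/mol and the 4-fluorophenyl member's by -0.5 kcal/mol; the gap between the two, counted as the 4-fluorophenyl member's barrier less the bromo member's, changes from -3.6 kcal/mol to -3.1 kcal/mol, by 0.5 kcal/mol.

Over 54 counted pairs, made of 45 reactions of this class, 0.9 kcal/mol is the median size of a barrier's move and 0.2 kcal/mol that of a gap's; eight of ten gaps move by 0.5 kcal/mol or less; the order that is called in electronic energy, in 37 pairs, stands in free energy in 35, is turned round in none and is too close to call in 2; the count holds this pair too.

With a further pair of the class in view, carry the gap over from electronic energy to free energy unchanged and allow 0.5 kcal/mol, which covers eight cases of ten; against a gap's 0.2 kcal/mol, a barrier's own median move is 0.9 kcal/mol: twice as much or more; how true the harmonic treatment is lies outside these numbers.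

The gap of this pair moves by 0.5 kcal/mol, which lies within the 0.5 kcal/mol of eight in ten; the pair's order holds: the 4-fluorophenyl member has the lower barrier in electronic energy and in free energy.

How often such an estimate holds was counted on some computed cases of the class; for further cases it may hold less often.

With the geometries unchanged, a better level, ωB97M-V/def2-TZVP, gives electronic barriers of 24.7 kcal/mol for the bromo member and 21.6 kcal/mol for the 4-fluorophenyl member.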